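`N#CC[C:8](/[CH:4]=[CH:2]/CCCC[CH:6]=[CH2:5])=[CH2:3]`

Start with what sits on the reacting carbons. C8 carries a cyanomethyl group and is bonded to the methylene end C3 and to C4. C4 is double-bonded to C2, and C2 carries a four-carbon tether. That tether ends at C6, which is double-bonded to the methylene end C5. The step as drawn is `N#CC[C:8](/[CH:4]=[CH:2]/CCCC[CH:6]=[CH2:5])=[CH2:3]>>N#CC[C:8]1=[CH:4][C@@H:2]2CCCC[C@@H:6]2[CH2:5][CH2:3]1`.

As drawn, from left to right, this step is an intramolecular Diels-Alder reaction.

Two new bonds form, C2-C6 and C3-C5. C4-C8 rises to a double bond. C2-C4, C8-C3 and C6-C5 each drop to a single bond. The drawn product has two fused six-membered rings.

From the structures alone, neither the diene nor the alkene should be activated. The forecaster reasoned that the cyanomethyl group would act much like a plain alkyl group. The forecaster expected the barrier of an unactivated system. It reasoned that the tether would soften that barrier somewhat and that the cis path would raise it slightly. The forecaster reasoned that the tether would hold C2 and C6 close and that C3 and C5 could only approach later. It therefore expected C2-C6 to change ahead of C3-C5. The transition state should be central, with both new bonds partly formed. The forecaster pictured a single transition state and one continuous descent, so the path should run in one stage.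

Now to the calculation. What follows is electronic energy at B3LYP-D3(BJ)/def2-SVP in the gas phase, with each barrier counted from the minimum at the reactant end of the path, wherever nothing else is named. Also, by bond order is meant the Wiberg bond order in the IAO basis. The saddle point on this path has the cis ring fusion.

Where does the transition state lie? 45% of the stretch of the path in which the bonds change lies before the transition state. The atoms to look at there are C2, C6, C3 and C5. 45% into the stretch of the path in which the bonds change, the electronic energy at B3LYP-D3(BJ)/def2-SVP in the gas phase stands at 14.0 kcal/mol above the minimum at the reactant end of the path; C2-C6 is 2.32 Å long (bond order 0.30), C3-C5 is 2.25 Å long (0.36). The blind forecast that the transition state would be central does not hold: judged by how far the bond changes have come at the transition state, 33% on average (under 40% early, over 60% late), the transition state is early; the per cent of the stretch says where it lies on the way, which is another measure.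

Do the bonds change together or one after the other? At the transition state, C3-C5 and C2-C6 are about equally far along. Along the path, C2-C6 has made half of its change by 57% of the stretch of the path in which the bonds change, and C3-C5 has made half of its change by 54% of that stretch. The blind forecast that C2-C6 would change before C3-C5 along the path stays open: the calculation does not settle it.

The height of the climb comes out as a 19.6 kcal/mol barrier at ωB97M-V/def2-TZVP//B3LYP-D3(BJ)/def2-SVP in the gas phase, in electronic energy, above the minimum at the reactant end of the path. The calculation also gives a 14.0 kcal/mol barrier at B3LYP-D3(BJ)/def2-SVP in the gas phase, in electronic energy, above the minimum at the reactant end of the path. The blind forecast of 27.0 kcal/mol for the barrier in electronic energy above the minimum at the reactant end of the path at B3LYP-D3(BJ)/def2-SVP in the gas phase was 13.0 kcal/mol too high. On the shape of the path, the blind forecast that the path would run in one stage holds: the path runs in one stage.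

Past the saddle point, look again at C2-C6 and C3-C5. 97% into the stretch of the path in which the bonds change, the electronic energy at B3LYP-D3(BJ)/def2-SVP in the gas phase stands at 27.7 kcal/mol below the minimum at the reactant end of the path; C2-C6 is 1.78 Å long (bond order 0.89), C3-C5 is 1.66 Å long (0.95). The path goes on beyond the point at 97% of that stretch: the energy there is still 14.7 kcal/mol above the minimum at the product end of the path. The calculation gives a reaction energy of -42.4 kcal/mol at B3LYP-D3(BJ)/def2-SVP in the gas phase, in electronic energy, between the minima at the two ends of the path.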